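Note to self, one worked case: `COc1cc[nH]c1/C=C1\C(=O)Nc2ccc(F)c(C#C[C@H](C)[OH:2])c21.Cn1cc[n+:4]([C:9](C)=O)c1.CC(C)C(=O)[O-:7]>>COc1cc[nH]c1/C=C1\C(=O)Nc2ccc(F)c(C#C[C@H](C)[O:2][C:9](C)=O)c21.CC(C)C(=O)[OH:7].Cn1cc[n:4]c1`.

The forecaster pictured the reactants as a tightly bound ion pair, with the carboxylate of the isobutyrate lying against the positively charged acyl imidazolium. The step is an acyl transfer from an acyl imidazolium ion to an alcohol, with a carboxylate taking the proton. Reading the drawing: O2 is the hydroxyl oxygen of the substrate, on the secondary carbon next to the alkyne, and H2 is its hydrogen. C9 is the acetyl carbonyl carbon, bonded to N4 of the methylimidazolium ring. O7 is an oxygen of the isobutyrate. The imidazolium bears a formal plus charge and the isobutyrate a formal minus charge, and the products are all neutral as drawn. Two bonds form, O2-C9 and H2-O7, and two break, C9-N4 and O2-H2. In the products the substrate carries an ester at O2, the isobutyrate has become its neutral acid, and the ring is neutral methylimidazole. The alkyne, the fluorine and the methoxy group of the substrate stand outside the bonds that change.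

Now the barrier as the forecaster saw it. The forecaster argued that the electrostatic contact should lower the energy of the reactants. It reasoned that the carboxylate would have to give up part of that contact to work as a base, so a barrier should remain even with a highly activated acyl donor. The forecaster judged that the alkyne would make the alcohol a little more acidic, which should help deprotonation. The forecaster concluded that charge neutralisation should make the step strongly downhill, and it inferred a figure for the barrier from that balance.

For the transition state, the forecaster reasoned that a carboxylate should be a strong base in the gas phase, so the proton should be shifted towards O7. The forecaster pictured O2-H2 as stretched and shared, leaning towards transfer. The forecaster judged the imidazolium an excellent leaving group, so C9-N4 should be loosened at that point. It expected departure to finish past the transition state.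

Now the energies. Values are gas-phase electronic energy, counted from the reactant-side minimum; at the start of the path the molecules form a single complex. The neural network potential OrbMol v2 yielded both energies and geometries. The potential mimics ωB97M-V with def2-TZVPD. Electronic energies were corrected by a small network trained on similar steps at the potential's target DFT level. Overall there is a -17.4 kcal/mol reaction energy, between the minima at either end, with the products together as one complex. How high is the transition state? The step has a barrier of 11.5 kcal/mol. The blind forecast of 13.0 kcal/mol for the barrier ended up 1.5 kcal/mol too high. Just one starting conformer and arrangement of the partners was followed.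

On to the geometry, with the bonds that form. The optimised structure shows O2-C9 measuring 1.93 Å at the saddle and H2-O7 at 1.21 Å at the saddle. The products show O2-C9 of length 1.36 Å at the product end of the path and H2-O7 at 0.98 Å at the product end of the path. How far has each bond come? GFN2-xTB supplied the Wiberg bond orders. The bonds that form carry a bond order of 0.35 for O2-C9 in the transition state and a bond order of 0.41 for H2-O7. The bonds that break carry a bond order of 0.82 for C9-N4 and a bond order of 0.42 for O2-H2.

What about the bond to the ring? The computed structures have C9-N4 measuring 1.44 Å at the start of the path and C9-N4 at 1.51 Å in the transition state. The forecast of 1.65 Å for C9-N4 turned out 0.14 Å too long.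

And the proton on the alcohol? Here the computation gives O2-H2 at 0.99 Å at the start of the path and O2-H2 at 1.20 Å in the transition structure. The forecast of 1.22 Å for O2-H2 turned out 0.02 Å too long. Zero-point energy is missing from the electronic energies, and a hydrogen moves in this step. The path ends with the imidazole off the carbon, and a shallow adduct in between cannot be ruled out at the reference level.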